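Groups on or next to the reacting atoms, read straight off the drawing `COC(=O)[C:1]1=[C:5](C=O)[CH2:7][C:9](=O)[O:3][CH2:4]1>>COC(=O)[C:1]([C:5](C=O)=[CH2:7])=[CH2:4].O=[C:9]=[O:3]`: a methyl ester group on C1 and an aldehyde group on C5, the two carbons of the ring double bond. The step drawn here, read from left to right, is a retro-hetero-Diels-Alder loss of carbon dioxide from a 3,6-dihydro-2-pyranone to a diene. The left side is one molecule, `COC(=O)[C:1]1=[C:5](C=O)[CH2:7][C:9](=O)[O:3][CH2:4]1`, a single six-membered ring of five carbons and one oxygen. C9 is its carbonyl carbon, bonded to the ring oxygen O3 and to the methylene carbon C7, and C7 is bonded to C5. O3 has the methylene carbon C4 as its other neighbour, and C4 is bonded to C1. C4 and C7 each carry two hydrogens; C1 and C5 carry none. The right side is two molecules. `[CH2:7]=[C:5](C=O)[C:1](=[CH2:4])C(=O)OC` is an open-chain diene whose methylene ends are C4 and C7. `O=[C:9]=[O:3]` is carbon dioxide, made up of C9, O3 and the carbonyl oxygen on C9. Two bonds break: C7-C9 and C4-O3. Neither product has a bond between atoms that were unbonded on the left. C7-C5 rises to a double bond, C1-C4 rises to a double bond, and O3-C9 rises to a double bond. C5-C1 drops to a single bond. One set of geometries, optimised at B3LYP-D3(BJ)/def2-SVP, serves both levels; the energies are electronic, in the gas phase; each reaction energy is taken between the separate, relaxed molecules of the two sides. At B3LYP-D3(BJ)/def2-SVP this step's reaction energy is 4.1 kcal/mol; at B3LYP-D3(BJ)/def2-TZVP it is -3.3 kcal/mol, a shift of -7.4 kcal/mol; the reaction energy's sign turns between the two levels. Within the class, over 492 counted steps, the median shift is -6.4 kcal/mol, with eight of ten between -7.1 kcal/mol and -5.9 kcal/mol; among those counted, this step lies under that span. With a further step of this class in hand, take 6.4 kcal/mol off its reaction energy at B3LYP-D3(BJ)/def2-SVP to estimate the one at B3LYP-D3(BJ)/def2-TZVP, give or take 0.7 kcal/mol, that span's farthest reach from its median; the margin is on the shift between the two levels alone, not on how accurate either level is. This step by the rule: 4.1 kcal/mol less 6.4 kcal/mol comes to -2.3 kcal/mol; the value computed at B3LYP-D3(BJ)/def2-TZVP is -3.3 kcal/mol; the difference, 1.0 kcal/mol, is outside the margin.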